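The question: how high is the barrier of the step `C[Se@:8]([CH2:5][C:2](C=O)=[CH2:7])=[O:3]>>C[Se:8][O:3][CH2:7][C:2](C=O)=[CH2:5]` when a single set of optimised structures is taken through several levels of theory?

The bond to be made is C7-O3, and the bond to be broken is C5-Se8: C7-O3 forms and C5-Se8 breaks. In the same step, C2-C5 rises to a double bond, C7-C2 drops to a single bond, and Se8-O3 drops to a single bond. The aldehyde group stays on C2, and the methyl group stays on Se8. As drawn, from left to right, this step is a [2,3]-sigmatropic rearrangement of an allylic sulfoxide or selenoxide (the Mislow-Evans type).

The saddle point and the minima on both sides were optimised at B3LYP-D3(BJ)/def2-SVP in gas phase. At the saddle point, the reacting atoms C7, C2, C5, Se8 and O3 form a ring of five atoms. Three questions are open. How high is the barrier at the level of these geometries? What do single points on the same structures give? How far does each of them stand from the geometry's own level?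

Energies are given in electronic energy at B3LYP-D3(BJ)/def2-SVP in the gas phase and a barrier is counted from the reactant at its lowest located minimum, unless something else is named. The geometry's own level puts in the way of the step an 8.1 kcal/mol barrier in electronic energy above the reactant at its lowest located minimum at B3LYP-D3(BJ)/def2-SVP in the gas phase. One single point changes the basis set alone and yields a 7.6 kcal/mol barrier in electronic energy above the reactant at its lowest located minimum at B3LYP-D3(BJ)/6-31G(d)//B3LYP-D3(BJ)/def2-SVP in the gas phase. A second keeps that basis set, changes the functional and yields a 10.2 kcal/mol barrier in electronic energy above the reactant at its lowest located minimum at M06-2X/6-31G(d)//B3LYP-D3(BJ)/def2-SVP in the gas phase. A third changes both and yields a 15.1 kcal/mol barrier in electronic energy above the reactant at its lowest located minimum at ωB97X-D/def2-TZVP//B3LYP-D3(BJ)/def2-SVP in the gas phase.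

Now the energy of the product against the reactant, in the same order. The geometry's own level brings a reaction energy that comes to -15.0 kcal/mol in electronic energy between the reactant and the product, each at its lowest located minimum at B3LYP-D3(BJ)/def2-SVP in the gas phase. The first single point brings a reaction energy that comes to -14.4 kcal/mol in electronic energy between the reactant and the product, each at its lowest located minimum at B3LYP-D3(BJ)/6-31G(d)//B3LYP-D3(BJ)/def2-SVP in the gas phase. The second brings a reaction energy that comes to -19.7 kcal/mol in electronic energy between the reactant and the product, each at its lowest located minimum at M06-2X/6-31G(d)//B3LYP-D3(BJ)/def2-SVP in the gas phase. The third brings a reaction energy that comes to -9.4 kcal/mol in electronic energy between the reactant and the product, each at its lowest located minimum at ωB97X-D/def2-TZVP//B3LYP-D3(BJ)/def2-SVP in the gas phase.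

There remain the shifts of the barrier, again level by level. For the single point that changes the basis set alone, with B3LYP-D3(BJ)/def2-SVP as the reference, B3LYP-D3(BJ)/6-31G(d)//B3LYP-D3(BJ)/def2-SVP moves the barrier, counted from the reactant at its lowest located minimum, by no more than 0.5 kcal/mol, in electronic energy in the gas phase: the two values count as about the same. For the second single point, with B3LYP-D3(BJ)/def2-SVP as the reference, M06-2X/6-31G(d)//B3LYP-D3(BJ)/def2-SVP gives a barrier, counted from the reactant at its lowest located minimum, that is 2.1 kcal/mol higher, in electronic energy in the gas phase. For the third, with B3LYP-D3(BJ)/def2-SVP as the reference, ωB97X-D/def2-TZVP//B3LYP-D3(BJ)/def2-SVP gives a barrier, counted from the reactant at its lowest located minimum, that is 7.0 kcal/mol higher, in electronic energy in the gas phase.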